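`C/[N:8]=[CH:4]/[C:9]([N+](=O)[O-])=[C:5](/C)[CH3:2]`

How far does the group on C9 move the barrier of this hydrogen shift, and which other quantity moves along with it? Eight members, one reaction, notes for later.

Drawn for the nitro member, the step is `C/[N:8]=[CH:4]/[C:9]([N+](=O)[O-])=[C:5](/C)[CH3:2]>>C[NH:8]/[CH:4]=[C:9](/[N+](=O)[O-])[C:5](C)=[CH2:2]`. Reading the labels: H2 starts on C2, a methyl carbon attached to C5, and ends on N8, the doubly bonded nitrogen that carries a methyl group. H2-N8 forms and H2-C2 breaks. Between those two ends runs the open chain C2, C5, C9, C4, N8, and the drawn double bonds shift along it. C2-C5 rises to a double bond, C9-C4 rises to a double bond, C5-C9 drops to a single bond and C4-N8 drops to a single bond. The other methyl group on C5 stays a methyl group, and the product has a methylene end at C2.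

What differs from member to member? The group on C9, the middle carbon of that chain, bonded to both C5 and C4. C9 lies two bonds from C2 and two bonds from N8, so the group stands on neither atom that holds H2.

Sorting by the atom bonded to C9 gives four sets. The nitro group bonds through nitrogen. The trimethylsilyl member, `C/N=C/C(=C(C)C)[Si](C)(C)C`, bonds through silicon. The acetoxy member, `C/N=C/C(OC(C)=O)=C(C)C`, and the methoxycarbonyloxy member, `C/N=C/C(OC(=O)OC)=C(C)C`, bond through oxygen, each with a carbonyl carbon on that oxygen. The trifluoromethyl, cyanomethyl, cyano and isopropyl members bond through carbon. Within that last set, the cyano member, `C/N=C/C(C#N)=C(C)C`, has its nitrile carbon directly on C9, and the cyanomethyl member, `C/N=C/C(CC#N)=C(C)C`, has a methylene between the two.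

How high is each climb, and do these four sets sort the barriers? The convention for these notes: energies are given in electronic energy at ωB97M-V/def2-TZVP//B3LYP-D3(BJ)/def2-SVP in the gas phase, unless something else is named, and a barrier is counted from the reactant at its lowest located minimum.

Setting nitro beside trifluoromethyl, the barrier in electronic energy above the reactant at its lowest located minimum at ωB97M-V/def2-TZVP//B3LYP-D3(BJ)/def2-SVP in the gas phase for the nitro member, 24.5 kcal/mol, and that for the trifluoromethyl member, 25.5 kcal/mol, are about the same. The two members with a nitrile come next, and the barrier in electronic energy above the reactant at its lowest located minimum at ωB97M-V/def2-TZVP//B3LYP-D3(BJ)/def2-SVP in the gas phase for the cyanomethyl member, 32.0 kcal/mol, is higher than that for the cyano member, 27.4 kcal/mol. Silicon on C9 brings a 26.7 kcal/mol barrier in electronic energy above the reactant at its lowest located minimum at ωB97M-V/def2-TZVP//B3LYP-D3(BJ)/def2-SVP in the gas phase for the trimethylsilyl member. For the two groups bonded through oxygen, the barrier in electronic energy above the reactant at its lowest located minimum at ωB97M-V/def2-TZVP//B3LYP-D3(BJ)/def2-SVP in the gas phase for the acetoxy member, 30.8 kcal/mol, and that for the methoxycarbonyloxy member, 31.0 kcal/mol, are about the same. That leaves a 27.9 kcal/mol barrier in electronic energy above the reactant at its lowest located minimum at ωB97M-V/def2-TZVP//B3LYP-D3(BJ)/def2-SVP in the gas phase for the isopropyl member. Over all eight structures the calculation finds a range of 7.5 kcal/mol between the lowest and the highest value of the barrier in electronic energy above the reactant at its lowest located minimum at ωB97M-V/def2-TZVP//B3LYP-D3(BJ)/def2-SVP in the gas phase in the series.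

Now the reaction energies, one quantity at a time. Every member makes the same drawn change, an N-H bond for a C-H bond and a shifted pair of double bonds, with its own group riding on C9. In rising order of the reaction energy in electronic energy between the separate, relaxed molecules of the two sides at ωB97M-V/def2-TZVP//B3LYP-D3(BJ)/def2-SVP in the gas phase: the nitro member, -3.3 kcal/mol; the trifluoromethyl member, -1.6 kcal/mol, and the trimethylsilyl member, -1.1 kcal/mol, about the same; the cyano member, 0.9 kcal/mol; the isopropyl member, 2.8 kcal/mol; the acetoxy member, 5.3 kcal/mol, and the methoxycarbonyloxy member, 5.3 kcal/mol, and the cyanomethyl member, 5.9 kcal/mol, about the same.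

Does the reaction energy go along with the barrier here?

Among the eight members, in every pair that differs in both, the lower barrier in electronic energy above the reactant at its lowest located minimum at ωB97M-V/def2-TZVP//B3LYP-D3(BJ)/def2-SVP in the gas phase goes with the lower reaction energy between the separate, relaxed molecules of the two sides; in two further pairs the barrier differs though the reaction energy does not.

Next, the geometry of the saddle point. For the words on bonds and atoms from here on, the bond orders are of Wiberg's kind, in the IAO basis and the charges are IAO charges, at B3LYP-D3(BJ)/def2-SVP. Where does H2 stand between C2 and N8 at that point? The transition state is central in all eight members. The optimised structures have H2-N8 at 1.35 Å and H2-C2 at 1.37 Å at the transition state of the nitro member, and H2-N8 at 1.32 Å and H2-C2 at 1.40 Å at the transition state of the cyanomethyl member. Taking these two in turn, at the transition state of the nitro member, H2-C2 and H2-N8 are about equally far along, and at the transition state of the cyanomethyl member, H2-C2 and H2-N8 are about equally far along.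

One atom is left to check across members: N8, the atom that takes up H2. In the calculation the nitrogen of the nitro structure carries a charge of -0.24 e on N8 at the transition state of the nitro member, set beside a charge of -0.27 e on N8 at the transition state of the trimethylsilyl member.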